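What could the forecaster see, and what not? It saw the drawn reactant `CC1(C)C=N[N@+:2]2(C)[CH-:4][C@H:7]12` and the drawn product `CC1(C)C=N[N:2](C)[CH:4]=[CH:7]1`, the list of changing bonds, the level and the medium. It saw no number from the calculation.

What do the drawings themselves say? In the reactant N2, C4 and C7 make a ring of three atoms. N2 bears a formal positive charge and a methyl group, and C4 bears a formal negative charge. In the product both formal charges are gone and a six-membered ring remains. The bond N2-C7 breaks. The bond C4-C7 rises to a double bond. The reacting atoms are the three atoms of the small ring.

How did the forecaster argue about the height of the barrier? The forecaster reasoned that the electron pair on C4 stood next to the bond that had to go. It thought that moving this pair toward C7 would cancel both charges and open the small ring. The forecaster judged the quaternary nitrogen to be a good leaving partner for C7. It reasoned that every factor pointed the same way, so the barrier should be low.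

How did it argue about the look of the transition state? The forecaster expected a strong driving force with the electrons in place on C4. It reasoned that the saddle point should therefore look like the reactant, with the breaking bond expected to be stretched only a short distance beyond its length in the reactant.

What does the geometry at the saddle point show? The calculation gives an N2-C7 distance of 1.87 Å at the transition state.

How far has the bonding changed there? A word on definitions comes before the values: charges are IAO charges and bond orders are Wiberg bond orders in the IAO basis, at B3LYP-D3(BJ)/def2-SVP on the data set's geometries. The calculation gives a bond order of 0.48 for N2-C7 at the transition state and a bond order of 1.30 for C4-C7. On the breaking bond: N2-C7 has made 49% of its change in bond order. The charges found by the calculation are 0.01 e on N2 and 0.03 e on C7.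

How are the energies to be read? On the convention: what follows is electronic energy at B3LYP-D3/TZVP in the gas phase wherever nothing else is named, with each barrier counted from the reactant as the data set optimised it on its own. The saddle point and the energies, at B3LYP-D3/TZVP, come from the RGD1 data set, which assigned the saddle point to this reaction with a trained classifier and reports no path followed from it at a DFT level; ours, on the data set's geometries, are the bond orders and charges, at B3LYP-D3(BJ)/def2-SVP.

How high is the barrier? The calculation gives a barrier in electronic energy at B3LYP-D3/TZVP in the gas phase (above the reactant as the data set optimised it on its own) that comes to 15.4 kcal/mol.

What separates the two sides? The calculation gives a -70.3 kcal/mol reaction energy in electronic energy at B3LYP-D3/TZVP in the gas phase (between the molecules of the two sides, each as the data set optimised it on its own).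

What does the way back cost? The calculation gives an 85.6 kcal/mol reverse barrier in electronic energy at B3LYP-D3/TZVP in the gas phase (above the product as the data set optimised it on its own).

What became of the forecast, item by item? On the barrier: the blind forecast of 8.0 kcal/mol for the barrier in electronic energy at B3LYP-D3/TZVP in the gas phase (above the reactant as the data set optimised it on its own) lies 7.4 kcal/mol under the calculated value. On the breaking bond: the blind forecast of 1.95 Å for N2-C7 at the transition state is 0.08 Å longer than the calculated value and counts as a hit. On the position of the saddle point: the blind forecast that the transition state would be early does not hold: the saddle point is central.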